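`O=[C:3]=[CH:7]Cl.O=[C:4]=[CH:1]C(F)(F)F`

Exam question: which bonds of the two molecules drawn here change on the way to the four-membered ring, how does the transition state look, and how high is the barrier?

The forecaster pictured the two molecules joining head to tail, with the two carbonyl groups ending up across from each other in the ring. It reasoned that such a pair should not close the ring in a synchronous fashion. The forecaster expected the terminal carbon of one molecule to reach for the central carbon of the other, with the second bond trailing. The forecaster argued that the chlorine lone pairs should feed density into C7 and make it the better nucleophile of the two terminal carbons. It reasoned that the trifluoromethyl group should drain density from its cumulene and make C4 the more electrophilic central carbon. The matched pairing should therefore be C7 attacking C4, and that bond should be the advanced one at the transition state. The complementary bond C3-C1 would join a deactivated terminal carbon to a less electrophilic central carbon, and it would stay long. The forecaster reasoned that the loss of cumulene conjugation would have to be paid on the way up and that the mismatch between these two different molecules would lower the barrier compared with two identical ketenes. The forecaster judged that the transition state would be central, since one bond would be largely formed and the other barely started.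

The step drawn here, read from left to right, is a [2+2] cycloaddition of two ketenes to a cyclobutane-1,3-dione.

Partner A is `O=[C:3]=[CH:7]Cl`, which bears C3 and C7, and partner B is `O=[C:4]=[CH:1]C(F)(F)F`, which bears C1 and C4.

The drawn product has C3 bonded to C7 and C1, and C4 bonded to C7 and C1. Chlorine stays on C7, the trifluoromethyl group stays on C1, and both carbonyl groups stay in place. C7-C4 forms and C3-C1 forms. C7-C3 drops to a single bond, and C1-C4 drops to a single bond.

The first question is geometry. The optimised saddle point has C7-C4 measuring 1.70 Å at the transition state. The forecast of 1.85 Å for C7-C4 came out 0.15 Å too long, which counts as a hit. The second new bond comes next, with C3-C1 measuring 2.65 Å. The forecast of 2.60 Å for C3-C1 came out 0.05 Å too short, which counts as a hit. The ring as finally closed has C7-C4 measuring 1.54 Å at the product end of the path and C3-C1 measuring 1.56 Å.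

Bonding is the second question, and here by bond order is meant the Wiberg bond order in the IAO basis, by charge the IAO charge. The saddle point carries C7-C4 with a bond order of 0.67 at the transition state and C3-C1 with a bond order of 0.15. The two cumulated bonds appear as C7-C3 with a bond order of 1.18 and C1-C4 with a bond order of 1.40. C7-C4 stands at 73% of its change in bond order, and C3-C1 stands at 16% of its change in bond order. The two forming bonds have made 44% of their change in bond order on average. The blind forecast that the transition state would be central holds: the transition state is central. Along the path the bonds change in one stage, and along the path C7-C4 changes before C3-C1.

Charge is the third question. Partner A has given up 0.41 e of charge at the transition state, and partner B has taken up 0.41 e of charge at the transition state. The path shows a charge of -0.38 e on C7 at the reactant end of the path and a charge of -0.23 e on C7 at the transition state. For the attacked carbon it shows a charge of 0.46 e on C4 at the reactant end of the path and a charge of 0.33 e on C4 at the transition state.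

The last question is energy, and energies are given in electronic energy at B3LYP-D3(BJ)/def2-SVP in the gas phase, unless something else is named, and a barrier is counted from the complex of the two partners. Reaching the saddle point costs each partner a change of shape. The electronic distortion energy of partner B at B3LYP-D3(BJ)/def2-SVP in the gas phase, 29.2 kcal/mol, is larger than that of partner A, 12.7 kcal/mol. Against this cost stands an electronic interaction energy of -25.4 kcal/mol between the two distorted partners at the transition state at B3LYP-D3(BJ)/def2-SVP in the gas phase. Over the whole step the calculation has a reaction energy of -23.9 kcal/mol in electronic energy between the minima at the two ends of the path at B3LYP-D3(BJ)/def2-SVP in the gas phase. The climb to the saddle point comes out as a barrier in electronic energy above the complex of the two partners at B3LYP-D3(BJ)/def2-SVP in the gas phase that comes to 21.2 kcal/mol. The blind forecast of 24.0 kcal/mol for the barrier in electronic energy above the complex of the two partners at B3LYP-D3(BJ)/def2-SVP in the gas phase came out 2.8 kcal/mol too high.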